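Two groups sit on the reacting atoms of `O=[N+]([O-])c1cccc(-[c:7]2[n:3][n:9][cH:6][n:1][n:8]2)c1.CO[C:4]#[CH:10]>>CO[C:4]1=[CH:10][C@@H:6]2[N:9]=[N:3][C@@:7]1(c1cccc([N+](=O)[O-])c1)[N:8]=[N:1]2`: a meta-nitrophenyl group on C7 of the six-membered ring and a methoxy group on C4 of the alkyne. The step drawn here, read from left to right, is a Diels-Alder reaction of an azine with an alkyne.

The azine `O=[N+]([O-])c1cccc(-[c:7]2[n:3][n:9][cH:6][n:1][n:8]2)c1` is a six-membered ring of four nitrogen atoms and two carbon atoms. Its carbons, C7 and C6, stand opposite each other across the ring. C7 is bonded to N3 and N8, and C6 is bonded to N9 and N1, while the two nitrogen pairs are joined as N3-N9 and N8-N1. C6 bears a hydrogen atom. The alkyne `[CH:10]#[C:4]OC` has its triple bond between C4 and C10: C4 bears the oxygen of the methoxy group, and C10 bears a hydrogen atom.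

Two bonds form, C7-C4 and C6-C10, which joins the aryl-bearing ring carbon to the methoxy-bearing alkyne carbon and links the two hydrogen-bearing carbons. C4-C10 drops to a double bond. C7-N3, C7-N8, N9-C6 and N1-C6 drop to single bonds, and N3-N9 and N8-N1 rise to double bonds. New in the product `CO[C:4]1=[CH:10][C@H:6]2[N:1]=[N:8][C@:7]1(c1cccc([N+](=O)[O-])c1)[N:3]=[N:9]2` is a bicyclic skeleton with C6 and C7 as its bridgeheads, spanned by three bridges of two atoms each, one of carbon and two of nitrogen. C7 now bears four single-bonded neighbours, the aryl group among them, and C6 bears its hydrogen atom and three ring atoms.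

Counted from the separated molecules: electronic energies, gas phase, geometries from B3LYP-D3(BJ)/def2-SVP throughout. 19.5 kcal/mol at B3LYP/def2-SVP, 9.4 kcal/mol at B3LYP-D3(BJ)/def2-SVP: this step's barrier moves by -10.1 kcal/mol between the two. The moves of 182 steps computed alike in its class have the median -9.1 kcal/mol; eight of ten moves range from -10.9 kcal/mol to -7.2 kcal/mol: this step lies inside that span. The B3LYP-D3(BJ)/def2-SVP barrier of a next step computed alike is estimated from its B3LYP/def2-SVP barrier by adding the class's median, and 1.9 kcal/mol is the allowance: no fewer than eight of ten counted steps lay within the allowance. With no median added, this step's two barriers, 19.5 kcal/mol and 9.4 kcal/mol, are 10.1 kcal/mol apart; the sum with the median, 10.4 kcal/mol, is 1.0 kcal/mol off, within the allowance. The 182 steps counted include this step.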